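We write the step on the board: `[CH2:3]=[S+:6][O-:8].C[C:7]#[C:1]c1ccccn1>>C[C:7]1=[C:1](c2ccccn2)[CH2:3][S:6][O:8]1`. On the alkyne, C7 carries a methyl group and C1 carries a pyridine ring, joined through the ring carbon next to the ring nitrogen. In the other partner, C3 is a methylene end, double-bonded to S6, and S6 carries O8; the formal charges stand plus on S6 and minus on O8. Two new bonds are drawn, C3-C1 and O8-C7, while C3-S6 drops to a single bond and C1-C7 drops from a triple to a double bond. The product holds a ring of five atoms, C7, C1, C3, S6 and O8, with the methyl group and the pyridine ring on their carbons.

As drawn, from left to right, this step is a 1,3-dipolar cycloaddition of a sulfine (a thiocarbonyl oxide) to an alkyne.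

How high is the saddle point of this step? And when we say "the barrier", which number do we mean, given that one saddle point can be quoted in several kinds of energy, by several methods and in several media? We fix our convention: energies are given in electronic energy at ωB97M-V/def2-TZVP//B3LYP-D3(BJ)/def2-SVP in the gas phase, unless something else is named, and a barrier is counted from the separated molecules. On that footing the step has a 19.7 kcal/mol barrier in electronic energy above the separated molecules at ωB97M-V/def2-TZVP//B3LYP-D3(BJ)/def2-SVP in the gas phase.

Now we walk away from the bare electronic energy, one kind at a time. Next comes a 21.0 kcal/mol barrier in electronic energy with zero-point energy above the separated molecules at ωB97M-V/def2-TZVP//B3LYP-D3(BJ)/def2-SVP in the gas phase. The enthalpy of activation is the difference in enthalpy between the saddle point and the separated molecules, with zero-point and thermal energy included. Here the calculation has a 20.4 kcal/mol barrier in enthalpy above the separated molecules at ωB97M-V/def2-TZVP//B3LYP-D3(BJ)/def2-SVP in the gas phase. On the free-energy line we write a 34.0 kcal/mol barrier in free energy (harmonic, 1 atm) above the separated molecules at ωB97M-V/def2-TZVP//B3LYP-D3(BJ)/def2-SVP in the gas phase. Beside it stand a 34.1 kcal/mol barrier in free energy (low modes after Grimme, 1 atm) above the separated molecules at ωB97M-V/def2-TZVP//B3LYP-D3(BJ)/def2-SVP in the gas phase and a 32.1 kcal/mol barrier in free energy (harmonic, 1 M) above the separated molecules at ωB97M-V/def2-TZVP//B3LYP-D3(BJ)/def2-SVP in the gas phase. The final entry on this line is a 32.2 kcal/mol barrier in free energy (low modes after Grimme, 1 M) above the separated molecules at ωB97M-V/def2-TZVP//B3LYP-D3(BJ)/def2-SVP in the gas phase.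

Now we hold the geometries still and change only the method behind the energy. In the calculation, the barrier in electronic energy above the separated molecules in the gas phase, always with the saddle point and the minima on both sides as optimised at B3LYP-D3(BJ)/def2-SVP, comes to 9.3 kcal/mol at B3LYP-D3(BJ)/def2-SVP, 9.2 kcal/mol at B3LYP-D3(BJ)/6-31G(d), 16.9 kcal/mol at B3LYP-D3(BJ)/def2-TZVP and 19.7 kcal/mol at ωB97M-V/def2-TZVP. Two of these entries we also write as shifts. Set against B3LYP-D3(BJ)/def2-SVP, B3LYP-D3(BJ)/6-31G(d)//B3LYP-D3(BJ)/def2-SVP moves the barrier, counted from the separated molecules, by 0.1 kcal/mol, which counts as about the same, both in electronic energy in the gas phase. Set against B3LYP-D3(BJ)/def2-SVP, B3LYP-D3(BJ)/def2-TZVP//B3LYP-D3(BJ)/def2-SVP raises the barrier, counted from the separated molecules, by 7.6 kcal/mol, both in electronic energy in the gas phase.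

Last, we bring in continuum solvent, with two models for each of two solvents. Going from the gas phase to a conductor-like polarizable continuum model of acetonitrile at B3LYP-D3(BJ)/def2-SVP, in electronic energy, raises the barrier, counted from the separated molecules, by 4.7 kcal/mol, and going from the gas phase to the SMD (solvation model based on density) continuum model of acetonitrile at B3LYP-D3(BJ)/def2-SVP, in electronic energy, raises the barrier, counted from the separated molecules, by 3.8 kcal/mol. Then the second solvent. Going from the gas phase to a conductor-like polarizable continuum model of toluene at B3LYP-D3(BJ)/def2-SVP, in electronic energy, raises the barrier, counted from the separated molecules, by 2.5 kcal/mol, and going from the gas phase to the SMD (solvation model based on density) continuum model of toluene at B3LYP-D3(BJ)/def2-SVP, in electronic energy, raises the barrier, counted from the separated molecules, by 1.7 kcal/mol.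

Where does the step lead? The path shows a reaction energy of -57.2 kcal/mol in electronic energy between the minima at the two ends of the path at B3LYP-D3(BJ)/def2-SVP in the gas phase. The calculation also has a reaction energy of -48.1 kcal/mol in electronic energy between the minima at the two ends of the path at ωB97M-V/def2-TZVP//B3LYP-D3(BJ)/def2-SVP in the gas phase.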